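`CO[C:1](=O)[C@@:7]1(C)[CH:8]=[CH:9][C:3](Br)=[CH:4]1`

What barrier, what lengths for C1-C7 and C1-C4 and what kind of transition state belong to the step `CO[C:1](=O)[C@@:7]1(C)[CH:8]=[CH:9][C:3](Br)=[CH:4]1>>CO[C:1](=O)[C@H:4]1[C:7](C)=[CH:8][CH:9]=[C:3]1Br`?

On seeing the structures the forecaster thought that the empty pi-type orbital of the carbonyl carbon C1 would let it bridge C7 and C4 at once. The reactant is a five-membered carbon ring that carries an ester group. C7 bears the methyl group and the ester carbon C1, C3 bears the bromine, and C4 is bonded to both C3 and C7. As drawn, C1-C7 breaks and C1-C4 forms, so C4 ends up with the ester group and a hydrogen, while C7 keeps its methyl group on a new ring double bond.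

The forecaster reasoned that this bridging should make the ester carbon migrate more readily than a methyl group. It expected a barrier clearly lower than for a methyl shift and somewhat higher than for a hydrogen shift. It reasoned that the methoxy oxygen would donate into C1 and slightly lessen its pull on the end of the diene. The forecaster concluded that the ester should be a bit slower than an aldehyde or a ketone, and that this would fix the barrier at one committed figure.

The forecaster expected C1-C7 to loosen early as the quaternary C7 turned planar. The forecaster judged that the bromine on C3 would not strongly impede the new bond at C4. The forecaster reasoned that the more substituted ring alkene of the product would make the step mildly downhill, and that this would pull the transition state slightly toward the reactant side. The forecaster pictured C1 roughly midway between C7 and C4. It expected both partial bonds to be long and close in length, with C1-C7 a little shorter than C1-C4. The forecaster concluded that the transition state would be central.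

The step drawn here, read from left to right, is a [1,5]-sigmatropic shift of an acyl group around a cyclopentadiene ring.

What follows is electronic energy at ωB97M-V/def2-TZVP on geometries from B3LYP-D3(BJ)/def2-SVP in the gas phase, with each barrier counted from the reactant at its lowest located minimum, wherever nothing else is named. For the climb the calculation gives a 30.8 kcal/mol barrier above the reactant at its lowest located minimum, in electronic energy at ωB97M-V/def2-TZVP//B3LYP-D3(BJ)/def2-SVP in the gas phase. The blind forecast of 26.0 kcal/mol for the barrier in electronic energy above the reactant at its lowest located minimum at ωB97M-V/def2-TZVP//B3LYP-D3(BJ)/def2-SVP in the gas phase turned out 4.8 kcal/mol too low.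

The transition state has a single imaginary frequency of 619i cm-1. Along the path the bonds change in one stage. Of the stretching of the two forming and breaking bonds in the imaginary mode, C1-C4 makes up 52%.

Now the two bonds at C1. The breaking bond begins with a C1-C7 distance of 1.53 Å at the reactant end of the path, and the transition state has a C1-C7 distance of 1.88 Å at the transition state. The forecast of 2.10 Å for C1-C7 turned out 0.22 Å too long. The new bond ends the path with a C1-C4 distance of 1.52 Å at the product end of the path, and the transition state has a C1-C4 distance of 1.87 Å at the transition state. The forecast of 2.17 Å for C1-C4 turned out 0.30 Å too long. C1-C4 at the transition state, 1.87 Å, and C1-C7, 1.88 Å, are about the same.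

By bond order is meant the Wiberg bond order in the IAO basis, by charge the IAO charge, at B3LYP-D3(BJ)/def2-SVP. At the transition state the two bonds to C1 carry a C1-C4 bond order of 0.43 at the transition state and a C1-C7 bond order of 0.44. In the ring, C7-C8 and C3-C9 rise to double bonds, and C4-C3 and C9-C8 drop to single bonds. The transition state has a C7-C8 bond order of 1.30 and a C3-C9 bond order of 1.39. Beside them stand a C4-C3 bond order of 1.34 and a C9-C8 bond order of 1.46.

The migrating carbon C1 has a charge of 0.52 e on C1 at the reactant end of the path and a charge of 0.51 e on C1 at the transition state. The ring carbon C7 has a charge of -0.01 e on C7 at the reactant end of the path and a charge of 0.01 e on C7 at the transition state. Its neighbour C4 has a charge of -0.16 e on C4 at the reactant end of the path and a charge of -0.16 e on C4 at the transition state.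

How far along is the path at the saddle point? C1-C4 has made 46% of its change in bond order, and C1-C7 has made 53% of its change in bond order. On average the two forming and breaking bonds stand at 49% of their change in bond order. The blind forecast that the transition state would be central holds: the saddle point is central.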